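I read the drawing before anything else. Here is the step as drawn: `[O:2]=[CH:5]c1ccc(-c2ccc(O)c(c(c2O)O)=O)cc1.C1CN2C(=NN(c3ccccc3)[C:4]2)C1.CO>>C1n2[c:4]([n+](-c3ccccc3)nc2CC1)[C@@H:5](c1ccc(cc1)-c1c(O)c(O)c(c(O)cc1)=O)[O-:2].CO`.

I take the substrate. C5 is an aldehyde carbon. It carries O2, one hydrogen and a benzene ring. At the para position of that benzene ring stands a seven-membered ring with a ring carbonyl and three hydroxyl groups.

Now the phenyltriazolylidene. C4 bears no hydrogen. It sits between two ring nitrogens. One of them carries the phenyl group. The other is shared with a fused ring. Both rings of this pair have five members. The methanol stands on both sides as drawn.

What must change? C5-C4 forms. O2-C5 drops to a single bond. In the product, as drawn, O2 carries a negative charge and the ring around C4 a positive one.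

The step is an addition of an N-heterocyclic carbene to an aldehyde, with methanol beside the oxygen.

I put my questions down. How long is C5-C4 at the transition state? How far have the two bonds changed there? What is the barrier? Where does the product side lie?

I fix my term here: GFN2-xTB gave the Wiberg bond orders. The optimised transition state has C5-C4 at 2.00 Å. For the bonds themselves I read C5-C4 with a bond order of 0.43 and O2-C5 with a bond order of 1.51. For comparison I take a C5-C4 distance of 1.55 Å at the product end.

Now I turn to the energies. For these, the zero is the minimum at the start of the path, with gas-phase electronic energy; in that minimum the molecules form one complex. The source of the structures and energies is OrbMol v2, which is a neural network potential. The potential was trained to match ωB97M-V/def2-TZVPD. A small network taught on like steps at the potential's target DFT level adjusted the electronic energies and left the geometries unchanged. How high is the climb? The calculation finds a barrier that comes to 7.4 kcal/mol. And the two sides of the step? The computed step carries a 0.3 kcal/mol reaction energy, between the minima at either end, where the products lie together as one complex. Just one starting conformer and arrangement of the partners was followed. A hydrogen bond that is not drawn joins a hydroxyl hydrogen of the methanol to O2 at all three points.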